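`[CH2:5]=[N+:1]=[N-:6].CC/[CH:9]=[CH:4]/[N+](=O)[O-]>>CC[C@H:9]1[N:6]=[N:1][CH2:5][C@@H:4]1[N+](=O)[O-]`

`[CH2:5]=[N+:1]=[N-:6].CC(C)(C)/[CH:9]=[CH:4]/[N+](=O)[O-]>>CC(C)(C)[C@@H:9]1[N:6]=[N:1][CH2:5][C@H:4]1[N+](=O)[O-]`

Taken from left to right as drawn, the one reaction is a 1,3-dipolar cycloaddition of a diazo compound to an alkene and so is the other.

The ethyl member and the tert-butyl member have one left-hand molecule in common, the diazo compound `[CH2:5]=[N+:1]=[N-:6]`, whose chain runs from the methylene carbon C5 through the central nitrogen N1, with its formal positive charge, to the terminal nitrogen N6, with its formal negative charge. The other molecule on the left-hand side is, in each member, an alkene with a double bond between C4 and C9; C4 bears a nitro group and one hydrogen, and C9 bears the varied group and one hydrogen: `CC/[CH:9]=[CH:4]/[N+](=O)[O-]` in the ethyl member, `CC(C)(C)/[CH:9]=[CH:4]/[N+](=O)[O-]` in the tert-butyl member. The right-hand side holds one molecule in each member, a five-membered ring of C9, N6, N1, C5 and C4: `CC[C@H:9]1[N:6]=[N:1][CH2:5][C@@H:4]1[N+](=O)[O-]` and `CC(C)(C)[C@@H:9]1[N:6]=[N:1][CH2:5][C@H:4]1[N+](=O)[O-]`. Two bonds form, C5-C4 and N6-C9, and these close the ring. C4-C9 drops to a single bond. C5-N1 drops to a single bond. The formal charges on N1 and N6 are gone. The one group changed is the substituent on C9: ethyl in the ethyl member, tert-butyl in the tert-butyl member. On each side it sits directly on C9, an atom whose bonds change: on the left-hand side on an alkene carbon, on the right-hand side on the ring carbon joined to N6 and C4.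

Both reaction energies are defined alike: the difference between the separate, relaxed molecules of the two sides, with the left-hand side subtracted; reaction energies are ranked with their signs, the more negative being the lower, and not ranked at 1.0 kcal/mol or less apart; the level B3LYP-D3(BJ)/def2-SVP and electronic energy are common to the four reaction energies; reactants and products keep their gas-phase structures, and the solvent model is applied to these in a single-point calculation. The ethyl member has a reaction energy of -34.0 kcal/mol in the gas phase, the tert-butyl member one of -35.1 kcal/mol: the tert-butyl member is lower in reaction energy by 1.1 kcal/mol. In a conductor-like polarizable continuum model of acetonitrile, -34.8 kcal/mol is computed as the reaction energy of the ethyl member, -35.6 kcal/mol as that of the tert-butyl member, 0.8 kcal/mol from each other: no lower member is named. The tert-butyl member's reaction energy less the ethyl member's equals the energy of an exchange on paper, in which the tert-butyl member's reaction runs forwards and the ethyl member's backwards. The step from the gas phase to the conductor-like model of acetonitrile changes the reaction energy of the ethyl member by -0.8 kcal/mol and that of the tert-butyl member by -0.5 kcal/mol; the difference was -1.1 kcal/mol and becomes -0.8 kcal/mol: a change of 0.3 kcal/mol. The count for this class covers 132 pairs built from 150 reactions: 0.6 kcal/mol is the median size of a difference's change, 1.6 kcal/mol that of a reaction energy's shift; in eight pairs out of ten the change is 1.3 kcal/mol or less; 92 pairs can be ranked in the gas phase, and in the conductor-like model of acetonitrile the ranking is unchanged in 84, reversed in none and lost, as too close, in 8; that count includes this pair. For one more pair from the class, the difference in the gas phase serves as the estimate in the conductor-like model of acetonitrile, to within 1.3 kcal/mol eight times out of ten; of the 92 ranked pairs the ranking survives in 84; one reaction energy alone shifts by 1.6 kcal/mol in the median, at least double the 0.6 kcal/mol of a difference; whether the continuum model is right in itself, these counts do not say. For this pair the rule is off by 0.3 kcal/mol, a miss within the 1.3 kcal/mol that covers eight pairs in ten; and a ranking is possible in the gas phase (the tert-butyl member lower) but not in the conductor-like model of acetonitrile.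

How often such an estimate holds was counted on some computed cases of the class; for further cases it may hold less often.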